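I start with what is drawn. `CC(C)/[CH:2]=[S+:7]/[O-:8]` has an isopropyl group on C2. C2 is double-bonded to S7, and S7 also carries O8. The formal plus sits on S7, the formal minus on O8. So this molecule offers two ends, C2 and O8, with S7 between them. `CC(C)O[CH:6]=[CH2:9]` has an isopropoxy group on C6, joined through its oxygen. C9, the other alkene carbon, is a bare methylene end. That gives two ends on this side as well, one substituted and one plain.

Now the fork. Two ends can meet two ends in two ways, and I write out both. In the first pairing, C2-C9 forms and O8-C6 forms: `CC(C)/[CH:2]=[S+:7]/[O-:8].CC(C)O[CH:6]=[CH2:9]>>CC(C)O[C@H:6]1[O:8][S:7][C@H:2](C(C)C)[CH2:9]1`. The substituted carbon C6 ends up bonded to O8. In the second pairing, C2-C6 forms and O8-C9 forms: `CC(C)/[CH:2]=[S+:7]/[O-:8].CC(C)O[CH:6]=[CH2:9]>>CC(C)O[C@H:6]1[C@H:2](C(C)C)[S:7][O:8][CH2:9]1`. Here C6 ends up bonded to C2. Either way two bonds form, C2-S7 drops to a single bond, and the alkene bond between C6 and C9 drops to a single bond. The reacting atoms form a ring of five atoms at each transition state.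

Each pairing also comes under two names, exo and endo. The exo substituted carbon at oxygen path leads to `CC(C)O[C@@H]1C[C@@H](C(C)C)SO1`, and the endo substituted carbon at oxygen path leads to `CC(C)O[C@@H]1C[C@H](C(C)C)SO1`. The exo substituted carbon at carbon path leads to `CC(C)O[C@@H]1COS[C@H]1C(C)C`, and the endo substituted carbon at carbon path leads to `CC(C)O[C@@H]1COS[C@@H]1C(C)C`. That makes four paths from the same two molecules. I call them the oxygen pair and the carbon pair.

What would one expect from these structures alone? The forecaster reasoned that the alkoxy oxygen would push electron density through C6 onto C9. It reasoned that C2 would be the electrophilic end, and that O8 would be the nucleophilic end. The forecaster thought that C6 between two oxygens would be stabilized already at the transition state. The forecaster expected that both oxygen paths would lie well below both carbon paths, with the polarities mismatched in the carbon pair. The forecaster reasoned that the endo arrangement would gain contact between the alkoxy oxygen and the sulfur-oxygen unit, and that endo would lie slightly below exo in the oxygen pair. The forecaster thought that the two groups on directly bonded atoms would press on each other in the endo carbon path, and that exo would lie below endo in the carbon pair.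

For all energies from here on, barriers are counted from the separated molecules; unless something else is named they are given in electronic energy, in the gas phase, at ωB97M-V/def2-TZVP//B3LYP-D3(BJ)/def2-SVP. On the order of the four paths, the blind forecast that the barriers would rise in the order the endo substituted carbon at oxygen path, the exo substituted carbon at oxygen path, the exo substituted carbon at carbon path and the endo substituted carbon at carbon path holds as far as the calculation tells them apart: in rising order of the barrier in electronic energy above the separated molecules at ωB97M-V/def2-TZVP//B3LYP-D3(BJ)/def2-SVP in the gas phase: the endo substituted carbon at oxygen path, 12.7 kcal/mol; the exo substituted carbon at oxygen path, 14.1 kcal/mol; the exo substituted carbon at carbon path, 26.3 kcal/mol, and the endo substituted carbon at carbon path, 26.4 kcal/mol, about the same.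

Inside the oxygen pair, the endo substituted carbon at oxygen path is favoured over the exo substituted carbon at oxygen path, of the paths computed, and the barrier in electronic energy above the separated molecules at ωB97M-V/def2-TZVP//B3LYP-D3(BJ)/def2-SVP in the gas phase of the exo substituted carbon at oxygen path lies 1.4 kcal/mol above that of the endo substituted carbon at oxygen path. Across all four paths the calculation has a range of 13.7 kcal/mol between the lowest and the highest value of the barrier in electronic energy above the separated molecules at ωB97M-V/def2-TZVP//B3LYP-D3(BJ)/def2-SVP in the gas phase in the series.

Next I turn to the transition states. Bond orders are Wiberg bond orders in the IAO basis and charges are IAO charges, at B3LYP-D3(BJ)/def2-SVP. The transition state is early in all four paths.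

I take the oxygen pair. The two forming bonds have made 31% of their change in bond order on average at the transition state of the endo substituted carbon at oxygen path, and the two forming bonds have made 29% of their change in bond order on average at the transition state of the exo substituted carbon at oxygen path. Now each of its two forming bonds. At the transition state of the endo substituted carbon at oxygen path, O8-C6 is less advanced than C2-C9. At the transition state of the exo substituted carbon at oxygen path, C2-C9 is further along than O8-C6.

The carbon pair comes next. The two forming bonds have made 40% of their change in bond order on average at the transition state of the exo substituted carbon at carbon path, and the two forming bonds have made 40% of their change in bond order on average at the transition state of the endo substituted carbon at carbon path.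

How evenly do the two forming bonds move on each path? In rising order of the synchronicity at the transition state: the endo substituted carbon at oxygen path, 0.62, and the exo substituted carbon at oxygen path, 0.63, about the same; the endo substituted carbon at carbon path, 0.94, and the exo substituted carbon at carbon path, 0.97, about the same.

Does the share of bond change made at the transition state go along with the barrier? Among the four paths, in every pair that differs in both, the lower barrier in electronic energy above the separated molecules at ωB97M-V/def2-TZVP//B3LYP-D3(BJ)/def2-SVP in the gas phase goes with the smaller mean share of their change in bond order that the two forming bonds have made at the transition state; in one further pair the barrier differs though that share does not.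

Now I look at the charges. In rising order of the charge on O8 at the transition state: the exo substituted carbon at oxygen path, -0.81 e, and the endo substituted carbon at oxygen path, -0.80 e, about the same; the endo substituted carbon at carbon path, -0.70 e, and the exo substituted carbon at carbon path, -0.69 e, about the same. C9 and C6 come next, and the computed structure has -0.33 e on C9 at the transition state of the endo substituted carbon at oxygen path and 0.12 e on C6. The exo substituted carbon at carbon path has -0.23 e on C9 at the transition state of the exo substituted carbon at carbon path and 0.04 e on C6.

Does the charge on O8 go along with the barrier? Among the four paths, in every pair that differs in both, the lower barrier in electronic energy above the separated molecules at ωB97M-V/def2-TZVP//B3LYP-D3(BJ)/def2-SVP in the gas phase goes with the more negative charge on O8 at the transition state; in one further pair the barrier differs though that charge does not.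

Now the reaction energies. In rising order of the reaction energy in electronic energy between the separate, relaxed molecules of the two sides at ωB97M-V/def2-TZVP//B3LYP-D3(BJ)/def2-SVP in the gas phase: the exo substituted carbon at oxygen path, -41.4 kcal/mol, and the endo substituted carbon at oxygen path, -40.7 kcal/mol, about the same; the exo substituted carbon at carbon path, -31.1 kcal/mol; the endo substituted carbon at carbon path, -30.0 kcal/mol.

Does the reaction energy go along with the barrier? Among the four paths, in every pair that differs in both, the lower barrier in electronic energy above the separated molecules at ωB97M-V/def2-TZVP//B3LYP-D3(BJ)/def2-SVP in the gas phase goes with the lower reaction energy between the separate, relaxed molecules of the two sides; in one further pair the barrier differs though the reaction energy does not.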